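`C[N:7]=[C:5]=[N:1]Cc1ccccc1.[O:9]=[CH:8][OH:2]`

We have to make N7-H2 and C5-O9 and break O2-H2, and the whole change as drawn is `C[N:7]=[C:5]=[N:1]Cc1ccccc1.[O:9]=[CH:8][OH:2]>>C[NH:7]/[C:5](=[N:1]/Cc1ccccc1)[O:9][CH:8]=[O:2]`. As drawn, from left to right, this step is an addition of a carboxylic acid to a carbodiimide over a ring of six, giving the O-acylisourea.

Let us read the two partners on the board. In `C[N:7]=[C:5]=[N:1]Cc1ccccc1` the carbon C5 carries two double bonds, one to N7 and one to N1. N7 bears a methyl group and N1 bears a benzyl group. In `[O:9]=[CH:8][OH:2]` the carbon C8 is joined to two oxygens, doubly to O9 and singly to O2, and H2 sits on O2.

Now the drawn product, `C[NH:7]/[C:5](=[N:1]/Cc1ccccc1)[O:9][CH:8]=[O:2]`. The former H2 stands on N7 there, and O9 links C5 to C8. N7-C5 drops to a single bond. O9-C8 drops to a single bond as well, and C8-O2 rises to a double bond. So the oxygen that joins C5 is the one drawn double in the acid, and the oxygen that gives up H2 becomes the new carbonyl oxygen. C5-N1 is drawn double on both sides. C8 keeps its own hydrogen throughout.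

To follow the path we need a common footing for the values. Unless something else is named, an energy here is an electronic energy at B3LYP-D3(BJ)/def2-SVP in the gas phase and a barrier is counted from the complex of the two partners. Bond orders are Wiberg bond orders in the IAO basis and charges are IAO charges.

We keep our eyes on three pairs of atoms: N7 and H2, C5 and O9, O2 and H2. 1% into the stretch of the path in which the bonds change, the electronic energy at B3LYP-D3(BJ)/def2-SVP in the gas phase stands at 4.5 kcal/mol above the complex of the two partners; N7-H2 is 1.61 Å long (bond order 0.19), C5-O9 is 2.50 Å long (0.03), O2-H2 is 1.02 Å long (0.66).

Next we turn to the top of the climb. Where does the transition state lie? The transition state comes at 40% of the stretch of the path in which the bonds change. How high does it stand? The calculation finds a 15.2 kcal/mol barrier at B3LYP-D3(BJ)/def2-SVP in the gas phase, in electronic energy, above the complex of the two partners, next to a 17.1 kcal/mol barrier at ωB97M-V/def2-TZVP//B3LYP-D3(BJ)/def2-SVP in the gas phase, in electronic energy, above the complex of the two partners.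

How far have N7-H2, C5-O9 and O2-H2 come at the transition state? The three forming and breaking bonds have made 52% of their change in bond order at the transition state, on average: by that measure (under 40% early, over 60% late) it is central; where it lies on the way, in per cent of the stretch, is another measure. Which of the two new bonds has come further there? N7-H2 is further along than C5-O9 at the transition state. And how does O2-H2, the bond that breaks, stand against the other two? O2-H2 and N7-H2 are about equally far along at the transition state, and O2-H2 is further along than C5-O9 at the transition state.

Do the bonds change together or one after the other? Along the path O2-H2 and N7-H2 change together, and along the path C5-O9 lags behind O2-H2. At what place on the path does each bond reach the midpoint of its change? N7-H2 has made half of its change by 33% of the stretch of the path in which the bonds change, O2-H2 has made half of its change by 33% of that stretch, and C5-O9 has made half of its change by 63% of that stretch. In the calculation, the path has a single stage.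

We come back to the same pairs, N7 and H2, C5 and O9, O2 and H2, on the far side of the transition state. 51% into the stretch of the path in which the bonds change, the electronic energy at B3LYP-D3(BJ)/def2-SVP in the gas phase stands at 14.4 kcal/mol above the complex of the two partners; N7-H2 is 1.07 Å long (bond order 0.69), C5-O9 is 2.00 Å long (0.32), O2-H2 is 1.54 Å long (0.18).

At 51% of that stretch the path is not yet at its end: the energy there lies 18.3 kcal/mol above the minimum at the product end of the path. The calculation gives a -3.9 kcal/mol reaction energy at B3LYP-D3(BJ)/def2-SVP in the gas phase, in electronic energy, between the minima at the two ends of the path.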